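The bonds to be made and broken are read by their atom labels from the step as drawn, `Cc1ccc([C:7]#[N+:8][CH-:3][C:5](C)=[CH2:1])cc1>>Cc1ccc([C:7]2=[N:8][CH:3]=[C:5](C)[CH2:1]2)cc1`. The step drawn here, read from left to right, is a 1,5-electrocyclisation of a C-vinyl nitrile ylide. The one new bond between atoms unconnected on the left is C7-C1, a single bond from the nitrile carbon to the methylene end of the vinyl unit, so a ring closes. No pair of connected atoms comes apart; what is lost is one bond of the triple link and one bond of the double link. On the left stands an open-chain molecule in which C7 and N8 share a triple bond, C5 and C1 share a double bond, N8 carries a formal positive charge and C3 a formal negative charge. On the right stands a neutral isomer, containing a five-membered ring with N8 as its one nitrogen atom. In the drawing of that product, C7-N8 drops from a triple to a double bond, C5-C1 drops to a single bond and C3-C5 rises to a double bond. C1 is the one ring atom outside both ring double bonds. At the reacting atoms, C7 bears a para-methylphenyl group, C1 bears two hydrogens, C3 bears one hydrogen and C5 bears a methyl group.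
Energies, geometries and harmonic frequencies alike come from B3LYP-D3(BJ)/def2-SVP, gas phase; in this class one molecule becomes another; for both reaction energies the reactant side's energy is taken off the product side's: a difference between the reactant and the product, each at its lowest located minimum. In electronic energy the reaction energy is -42.2 kcal/mol, with zero-point energy -40.3 kcal/mol: this step's correction comes to +1.9 kcal/mol. The correction is a change in zero-point energy, the energy that every vibration keeps even at absolute zero: as many molecules leave as entered, and what changes is how stiff the vibrations are. Over 14,077 computed steps of every class in which one molecule becomes another (up to 26 non-hydrogen atoms), the correction has a median of 0.0 kcal/mol, and four in five lie between -0.9 kcal/mol and +1.8 kcal/mol; for any such step of a class not counted here the electronic reaction energy stands as the estimate; margin 1.8 kcal/mol. Among 99 counted steps of this class the median correction is +1.9 kcal/mol; +1.6 kcal/mol to +2.1 kcal/mol holds four in five; this step lies inside that range. With the class known, add 1.9 kcal/mol to a further step's electronic reaction energy to get the one with zero-point energy, with a margin of 0.3 kcal/mol, that range's farthest reach from its median; the margins told here describe the correction's spread, not the reaction energy's accuracy. Here the rule by the count of molecules leaves -42.2 kcal/mol as it stands, and the calculation gives -40.3 kcal/mol: a gap of 1.9 kcal/mol, outside that rule's margin of 1.8 kcal/mol. With the class's median, -42.2 kcal/mol plus 1.9 kcal/mol, the estimate for this step, -40.3 kcal/mol, meets the computed value to the tenth; on this step the class's rule is the closer of the two. B3LYP-D3(BJ)/def2-SVP puts this step's electronic reaction energy too high: on the same geometries ωB97M-V/def2-TZVP gives -49.8 kcal/mol.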